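Exam question: in the reaction of the carbonyl oxide `C[C:1](C)=[O+:4][O-:9]` with the thiol `COCCC[SH:8]`, which bonds change, how high is the barrier and where does the transition state lie?

The answer begins at the reactant end of the path, with the two partners as drawn. In the carbonyl oxide, C1 carries two methyl groups and a double bond to O4. O4 bears the formal positive charge and is joined by a single bond to O9, which bears the formal negative charge. In the thiol, S8 carries H8 and a chain of three methylene groups capped by a methoxy group. The step as drawn is `C[C:1](C)=[O+:4][O-:9].COCCC[SH:8]>>COCCC[S:8][C:1](C)(C)[O:4][OH:9]`. The step drawn here, read from left to right, is an addition of the S-H bond of a single thiol molecule across a carbonyl oxide, computed in the gas phase.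

The drawing settles the bookkeeping. Two bonds form, C1-S8 and O9-H8, and one breaks, S8-H8. C1-O4 drops to a single bond. On the right of the arrow, C1 has four neighbours: its two methyl carbons, S8 and O4. O4 stays joined to O9, O9 now carries the former H8, and the formal charges are gone. The chain with its methoxy group stands unchanged on both sides of the arrow, and so do the two methyl groups.

For the energies, unless something else is named, barriers are counted from the complex of the two partners and given in electronic energy, in the gas phase, at B3LYP-D3(BJ)/def2-SVP. For the bonds, the bond orders are of Wiberg's kind, in the IAO basis.

The atoms to watch along the path are C1, S8, H8 and O9. At 25% of the stretch of the path in which the bonds change, the electronic energy at B3LYP-D3(BJ)/def2-SVP in the gas phase is 3.0 kcal/mol above the complex of the two partners, with C1-S8 at 2.70 Å (bond order 0.19), O9-H8 at 1.66 Å (0.17), S8-H8 at 1.42 Å (0.80).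

How high is the barrier? The path shows a barrier that comes to 3.3 kcal/mol above the complex of the two partners, in electronic energy at B3LYP-D3(BJ)/def2-SVP in the gas phase. Beside it stands a barrier that comes to 5.7 kcal/mol above the complex of the two partners, in electronic energy at ωB97M-V/def2-TZVP//B3LYP-D3(BJ)/def2-SVP in the gas phase.

Where does the transition state lie? The transition state lies at 32% of the stretch of the path in which the bonds change. How far have the bond changes come there? Judged by how far the bond changes have come at the transition state, 24% on average (under 40% early, over 60% late), the transition state is early; the per cent of the stretch says where it lies on the way, which is another measure.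

Do O9-H8 and S8-H8 change together or one after the other? Along the path O9-H8 and S8-H8 change together. At the saddle point, O9-H8 and S8-H8 are about equally far along at the transition state. For these two bonds, O9-H8 has made half of its change by 40% of the stretch of the path in which the bonds change, and S8-H8 has made half of its change by 41% of that stretch.

And what of C1-S8, the bond between the two partners? C1-S8 has made half of its change by 44% of that stretch.

Now look again at C1-S8, O9-H8 and S8-H8. At 99% of the stretch of the path in which the bonds change, the electronic energy at B3LYP-D3(BJ)/def2-SVP in the gas phase is 24.9 kcal/mol below the complex of the two partners, with C1-S8 at 2.00 Å (bond order 0.87), O9-H8 at 0.99 Å (0.78), S8-H8 at 2.18 Å (0.11).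

The point at 99% of that stretch is not the path's end: its energy stands 4.7 kcal/mol above the minimum at the product end of the path. The calculation gives a reaction energy of -29.6 kcal/mol between the minima at the two ends of the path, in electronic energy at B3LYP-D3(BJ)/def2-SVP in the gas phase.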